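What has to happen to the bonds in this step: `C[c:4]1[n:7][n:8](-c2cccc(OC(F)(F)F)c2)[c:6](=O)[o:1]1>>C[C:4]#[N+:7][N-:8]c1cccc(OC(F)(F)F)c1.O=[C:6]=[O:1]`?

The bonds to name are C4-O1 and N8-C6, and both break. The step drawn here, read from left to right, is a loss of carbon dioxide from a 1,3,4-oxadiazol-2(3H)-one to a nitrile imine.

The reactant `C[c:4]1[n:7][n:8](-c2cccc(OC(F)(F)F)c2)[c:6](=O)[o:1]1` is a five-membered ring of C4, N7, N8, C6 and O1. C4 carries a methyl group and is drawn double to N7. N7 is joined to N8 by a single bond. N8 carries a phenyl ring, and that ring has a trifluoromethoxy group at its meta position. C6 is a carbonyl carbon, with its carbonyl oxygen outside the ring and O1 inside it, and O1 closes the ring back to C4.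

The two breaks leave two molecules. One is `O=[C:6]=[O:1]`, where C6-O1 rises to a double bond beside the carbonyl bond of C6. The other is `C[C:4]#[N+:7][N-:8]c1cccc(OC(F)(F)F)c1`, an open chain that runs from the methyl carbon through C4 and N7 to N8. No new bond joins two atoms that were apart. C4-N7 is drawn as a triple bond in this product. N7 bears a formal positive charge, and N8, the end with the phenyl ring, bears a formal negative charge.

Nothing was optimised in a solvent model: the gas-phase geometries are kept, and the energy in such a model is computed on them as they are; every barrier here is an electronic energy at B3LYP-D3(BJ)/def2-SVP; a barrier is counted from the reactant at its lowest located minimum. For this step a barrier of 49.8 kcal/mol in a conductor-like polarizable continuum model of acetonitrile stands beside one of 50.0 kcal/mol in the SMD (solvation model based on density) continuum model of acetonitrile; that makes a shift of +0.2 kcal/mol. Looking at all 111 counted steps of this class, the median of the shifts is +0.5 kcal/mol, and +0.2 kcal/mol to +0.8 kcal/mol is the span of eight in ten; this step belongs to those counted and lies at the lower edge of that span. Where a further step of this class comes in, the class's rule gives that step's barrier in the SMD model of acetonitrile as the one in the conductor-like model of acetonitrile plus 0.5 kcal/mol, plus or minus 0.3 kcal/mol, the farthest that the span runs from its median; no error of a continuum model is in that margin, only the spread of the shift; with 0.3 kcal/mol of margin on 0.5 kcal/mol, eight cases of ten share the sign of the shift, while its size runs from +0.2 kcal/mol to +0.8 kcal/mol. Carried out on this step, the rule gives 49.8 kcal/mol plus 0.5 kcal/mol, that is 50.3 kcal/mol; in the SMD model of acetonitrile the calculation finds 50.0 kcal/mol, so that 0.3 kcal/mol lies between the two, inside the margin; without the 0.5 kcal/mol of the rule the gap is 0.2 kcal/mol, the smaller of the two: here the 0.5 kcal/mol takes the estimate further off.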